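How high is the barrier of this step, and how far does the number differ from one level of theory to another?

Let us begin with the ring of atoms in which the bonds change, and for that we need the reaction as drawn: `CC[C:9]1=[CH:4][CH:2]=[CH:3]C1.c1coc([CH:6]=[O:8])n1>>CC[C@@:9]12C[C@@H:3]([CH:2]=[CH:4]1)[C@@H:6](c1ncco1)[O:8]2`. Take the left side. C3, C2, C4 and C9 belong to a five-membered carbon ring, which also holds one methylene carbon and carries an ethyl group on C9. C4-C9 and C3-C2 are drawn double, with C2-C4 single between them, so C3 and C9 are the two ends of that unit. C6 and O8 are the carbon and oxygen of the aldehyde group on the other molecule, whose own five-membered ring holds one oxygen and one nitrogen.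

Now the right side. C3-C6 forms and C9-O8 forms, which makes two new bonds. C4-C9 drops to a single bond, C3-C2 drops to a single bond, C6-O8 drops to a single bond, and C2-C4 rises to a double bond. Walk from C3 through C2, C4, C9 and O8 to C6 and back to C3: at the saddle point these six reacting atoms make up the ring, and the shape of that transition state is endo. The step drawn here, read from left to right, is a hetero-Diels-Alder reaction of a diene with a heterodienophile.

The saddle point and the minima on both sides were optimised at B3LYP-D3(BJ)/def2-SVP, and every other level here is a single point on those geometries. Two things stay open. What does each change of level do to the barrier? And how high is the barrier at each level?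

The level is B3LYP-D3(BJ)/def2-SVP in the gas phase, the energies are given in electronic energy and a barrier is counted from the separated molecules, unless something else is named.

Take the changes of level in turn. One level has the same functional and another basis set. Going from B3LYP-D3(BJ)/def2-SVP to B3LYP-D3(BJ)/6-31G(d)//B3LYP-D3(BJ)/def2-SVP, in electronic energy in the gas phase, moves the barrier, counted from the separated molecules, by 0.9 kcal/mol: the two values count as about the same. The next level has another functional and another basis set. Going from B3LYP-D3(BJ)/def2-SVP to M06-2X/6-311+G(d,p)//B3LYP-D3(BJ)/def2-SVP, in electronic energy in the gas phase, raises the barrier, counted from the separated molecules, by 1.8 kcal/mol. The same can be said of the level after it. Going from B3LYP-D3(BJ)/def2-SVP to ωB97M-V/def2-TZVP//B3LYP-D3(BJ)/def2-SVP, in electronic energy in the gas phase, raises the barrier, counted from the separated molecules, by 2.1 kcal/mol. Now comes a pair of levels that share one functional, the first of them on the basis set of the geometry's own level. Going from B3LYP-D3(BJ)/def2-SVP to ωB97X-D/def2-SVP//B3LYP-D3(BJ)/def2-SVP, in electronic energy in the gas phase, raises the barrier, counted from the separated molecules, by 1.9 kcal/mol. The second of the pair has the other basis set. Going from B3LYP-D3(BJ)/def2-SVP to ωB97X-D/def2-TZVP//B3LYP-D3(BJ)/def2-SVP, in electronic energy in the gas phase, raises the barrier, counted from the separated molecules, by 5.3 kcal/mol.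

What, then, are the heights themselves? On the geometries optimised at B3LYP-D3(BJ)/def2-SVP, the saddle point's and those of the minima on both sides, the barrier in electronic energy above the separated molecules in the gas phase comes to 11.3 kcal/mol at B3LYP-D3(BJ)/def2-SVP, 10.4 kcal/mol at B3LYP-D3(BJ)/6-31G(d), 13.1 kcal/mol at M06-2X/6-311+G(d,p), 13.4 kcal/mol at ωB97M-V/def2-TZVP, 13.2 kcal/mol at ωB97X-D/def2-SVP and 16.6 kcal/mol at ωB97X-D/def2-TZVP.

One more question concerns the two ends of the step, the separate molecules on the left and the bicyclic product on the right. How far apart in energy do they lie at each level? Starting from the two reactants, the step has a reaction energy of -10.8 kcal/mol between the separate, relaxed molecules of the two sides, in electronic energy at B3LYP-D3(BJ)/def2-SVP in the gas phase. The same step carries a reaction energy of -11.1 kcal/mol between the separate, relaxed molecules of the two sides, in electronic energy at B3LYP-D3(BJ)/6-31G(d)//B3LYP-D3(BJ)/def2-SVP in the gas phase. It also carries a reaction energy of -14.6 kcal/mol between the separate, relaxed molecules of the two sides, in electronic energy at M06-2X/6-311+G(d,p)//B3LYP-D3(BJ)/def2-SVP in the gas phase. Next comes a reaction energy of -15.1 kcal/mol between the separate, relaxed molecules of the two sides, in electronic energy at ωB97M-V/def2-TZVP//B3LYP-D3(BJ)/def2-SVP in the gas phase. Then there is a reaction energy of -16.4 kcal/mol between the separate, relaxed molecules of the two sides, in electronic energy at ωB97X-D/def2-SVP//B3LYP-D3(BJ)/def2-SVP in the gas phase. The series ends with a reaction energy of -10.7 kcal/mol between the separate, relaxed molecules of the two sides, in electronic energy at ωB97X-D/def2-TZVP//B3LYP-D3(BJ)/def2-SVP in the gas phase.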